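What catches the eye in `COC(=O)CC[C:3](=[O:9])[CH2:7][SiH3:6]>>COC(=O)CC[C:3]([O:9][SiH3:6])=[CH2:7]` is silicon: Si6 is bonded to C7, and C7 is joined to the carbonyl carbon C3, which carries O9. As drawn, from left to right, this step is a 1,3-shift of a silyl group from carbon to oxygen. On the left, C3 is bound to O9 by a double bond and to C7 by a single bond; on the right that arrangement is reversed, and O9 carries Si6. So Si6-C7 breaks, Si6-O9 forms, C3-O9 drops to a single bond and C7-C3 rises to a double bond. The methyl ester stands at the other end of the chain, two methylene groups from C3.

The forecaster reasoned that silicon would be the key player. The forecaster pictured silicon briefly approaching a pentacoordinate arrangement between the departing carbon and the arriving oxygen. The forecaster assumed that silicon would tolerate this expanded coordination well. The forecaster reasoned that a silicon-oxygen bond would be worth considerably more than a silicon-carbon bond. The loss of the carbonyl was expected to be compensated by the new carbon-carbon double bond. The strong affinity of silicon for oxygen should therefore make the step clearly downhill. That pull was expected to shift the transition state toward the reactant side, but the forecaster argued that the ring would force both partial bonds to be substantially made and broken at once. The forecaster concluded that the transition state would be central. The silicon-carbon bond was expected to be clearly stretched above its normal length. The silicon-oxygen bond should still be longer than a normal single bond. The forecaster put a definite figure on each of these two distances. The forecaster judged that the step would be thermally accessible but not fast, and it settled on a definite figure for the barrier.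

The calculation takes up these questions one at a time, geometry before energy. Along the computed route, the path runs in one stage. The reactant holds silicon on carbon with Si6-C7 measuring 1.90 Å at the reactant end of the path. The optimised saddle point has Si6-C7 measuring 2.26 Å at the transition state, and the forecast of 2.30 Å for Si6-C7 was 0.04 Å too long, which counts as a hit. On the oxygen side, the same structure has Si6-O9 measuring 1.93 Å; the forecast of 1.95 Å for Si6-O9 was 0.02 Å too long, which counts as a hit. The product has Si6-O9 measuring 1.69 Å at the product end of the path.

Distances are one measure of the reorganisation, and bond orders are a second. By bond order is meant the Wiberg bond order in the IAO basis, by charge the IAO charge, at B3LYP-D3(BJ)/def2-SVP. For the two bonds at silicon, the saddle point has Si6-O9 with a bond order of 0.45 at the transition state and Si6-C7 with a bond order of 0.41. The carbon-carbon and carbon-oxygen links of the framework appear as C7-C3 with a bond order of 1.37 and C3-O9 with a bond order of 1.37. Set against the two ends of the path, Si6-O9 has made 57% of its change in bond order, and Si6-C7 has made 55% of its change in bond order. On average the two forming and breaking bonds stand at 56% of their change in bond order. The blind forecast that the transition state would be central holds: the saddle point is central.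

The three atoms around the migrating group can also be followed by their charges. The reactant has a charge of 0.63 e on Si6 at the reactant end of the path, a charge of -0.57 e on C7 and a charge of -0.41 e on O9. The saddle point has a charge of 0.76 e on Si6 at the transition state, a charge of -0.52 e on C7 and a charge of -0.51 e on O9.

What remains is the energy of the whole step and the height of the climb. Unless something else is named, an energy here is an electronic energy at ωB97M-V/def2-TZVP on geometries from B3LYP-D3(BJ)/def2-SVP in the gas phase, and a barrier is counted from the reactant at its lowest located minimum. Between the two ends of the step the calculation places a -6.0 kcal/mol reaction energy in electronic energy between the separate, relaxed molecules of the two sides at ωB97M-V/def2-TZVP//B3LYP-D3(BJ)/def2-SVP in the gas phase. How far does a surrounding medium move the climb? Going from the gas phase to the SMD (solvation model based on density) continuum model of acetonitrile at B3LYP-D3(BJ)/def2-SVP, in electronic energy, moves the barrier, counted from the reactant at its lowest located minimum, by 0.1 kcal/mol, which counts as about the same. Going from the gas phase to the SMD (solvation model based on density) continuum model of toluene at B3LYP-D3(BJ)/def2-SVP, in electronic energy, moves the barrier, counted from the reactant at its lowest located minimum, by 0.3 kcal/mol, which counts as about the same. The height itself can be compared across functionals and basis sets. Keeping the structures of the saddle point and of the minima on both sides as B3LYP-D3(BJ)/def2-SVP gave them, the barrier in electronic energy above the reactant at its lowest located minimum in the gas phase is 32.2 kcal/mol at B3LYP-D3(BJ)/def2-SVP, 29.5 kcal/mol at B3LYP-D3(BJ)/def2-TZVP, 32.0 kcal/mol at M06-2X/6-311+G(d,p), 33.7 kcal/mol at ωB97X-D/def2-SVP and 28.1 kcal/mol at ωB97M-V/def2-TZVP. The blind forecast of 30.0 kcal/mol for the barrier in electronic energy above the reactant at its lowest located minimum at ωB97M-V/def2-TZVP//B3LYP-D3(BJ)/def2-SVP in the gas phase was 1.9 kcal/mol too high, which counts as a hit.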